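`CO[C:8]([O:3][CH2:1][C:9](C1CCCC1)=[CH2:5])=[S:6]>>CO[C:8](=[O:3])[S:6][CH2:5][C:9](C1CCCC1)=[CH2:1]`

`CO[C:8]([O:3][CH2:1][C:9](c1cccc(F)c1)=[CH2:5])=[S:6]>>CO[C:8](=[O:3])[S:6][CH2:5][C:9](c1cccc(F)c1)=[CH2:1]`

The pair shown is made of two reactions of a single class: each time, from left to right as drawn, a [3,3] rearrangement of an O-allylic thiono compound to the S-allylic thiolo compound, drawn as one step.

One group separates the two reactions, and it stands on C9: the cyclopentyl member has a saturated five-membered carbon ring there, and the 3-fluorophenyl member has a benzene ring with a fluorine at the meta position. On the left-hand side of each reaction, C8 is double-bonded to S6 and single-bonded to O3; O3 is bonded to the methylene carbon C1, C1 to C9, and C9 is double-bonded to the terminal methylene carbon C5. On the right-hand side, C8 is double-bonded to O3 and single-bonded to S6; S6 is bonded to C5, C5 to C9, and C9 is double-bonded to C1, now the terminal methylene carbon. S6-C5 is the new bond, and O3-C1 is lost. C8-O3 rises to a double bond and S6-C8 drops to a single bond. C1-C9 rises to a double bond and C9-C5 drops to a single bond. The changed group is attached, on both sides, directly to an atom whose bonds change: C9, the middle carbon of the chain C1, C9, C5. That places the group's point of attachment two bonds from O3 on the left-hand side and two bonds from S6 on the right-hand side.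

Lower means further towards the negative; at 1.0 kcal/mol or less apart, two reaction energies are too close to call; the same structures, optimised at B3LYP-D3(BJ)/def2-SVP, are used for both kinds of energy, and the harmonic frequencies come from that level; both reaction energies are defined alike: the difference between the reactant and the product, each at its lowest located minimum, with the left-hand side subtracted; only the kind of energy changes; level and medium stay B3LYP-D3(BJ)/def2-SVP and the gas phase; free energy is meant at 298.15 K, with each molecule as an ideal gas at 1 atm. The reaction energies in electronic energy are -14.1 kcal/mol (the cyclopentyl member) and -15.1 kcal/mol (the 3-fluorophenyl member); with a difference of 1.0 kcal/mol no lower member is named. The cyclopentyl member has a reaction energy of -14.4 kcal/mol in free energy, the 3-fluorophenyl member one of -15.7 kcal/mol: a difference of 1.3 kcal/mol, and the 3-fluorophenyl member lies lower. On paper, the 3-fluorophenyl member's reaction forwards and the cyclopentyl member's backwards add up to an exchange, whose energy is the 3-fluorophenyl member's reaction energy less the cyclopentyl member's. The shifts from electronic energy to free energy are -0.3 kcal/mol (the cyclopentyl member) and -0.6 kcal/mol (the 3-fluorophenyl member); the difference between the two changes by 0.3 kcal/mol, from -1.0 kcal/mol to -1.3 kcal/mol. From 121 reactions of this class 143 pairs were formed and counted: a pair's difference changes by a median of 0.5 kcal/mol, against 0.8 kcal/mol for a reaction energy alone, both as sizes; in eight pairs out of ten the change is 1.2 kcal/mol or less; for the 64 pairs that can be ranked in electronic energy, the ranking in free energy is the same in 47, reversed in 1 and too close to call in 16; this pair is one of the pairs counted for the class. On a further pair from this class, carry the difference in electronic energy over unchanged; eight times out of ten the difference in free energy lies within 1.2 kcal/mol of that; of the 64 ranked pairs the ranking survives in 47; a difference changes by 0.5 kcal/mol in the median, a reaction energy on its own shifts by 0.8 kcal/mol: more, though not twice as much; the 1.2 kcal/mol reflects how the differences scatter, not how accurate the harmonic treatment is. For this pair the rule is off by 0.3 kcal/mol, a miss within the 1.2 kcal/mol that covers eight pairs in ten; the call is too close in electronic energy; in free energy the lower reaction energy belongs to the 3-fluorophenyl member.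

How often such an estimate holds was counted on some computed cases of the class; for further cases it may hold less often.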